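What does it cost to bridge a six-membered ring with a two-carbon alkene? Here is the step as drawn: `[cH:2]1[cH:4][n:1][n:9][cH:6][n:3]1.O=[N+]([O-])[CH:11]=[CH2:7]>>O=[N+]([O-])[C@@H:11]1[C@@H:4]2[CH:2]=[N:3][C@@H:6]([N:9]=[N:1]2)[CH2:7]1`. The step drawn here, read from left to right, is a Diels-Alder reaction of an azine with an alkene. Partner A is `[cH:2]1[cH:4][n:1][n:9][cH:6][n:3]1`, which bears N1, C2, N3, C4, C6 and N9, and partner B is `[CH2:7]=[CH:11][N+](=O)[O-]`, which bears C7 and C11.

Read the labels with me. Two bonds form, C4-C11 and C6-C7. Where do C4 and C6 stand? They lie opposite each other in the ring of partner A, with N1 and N9 joined on one side and C2 and N3 joined on the other. Each of the two carries one hydrogen. What sits on partner B? The nitro group stands on C11, and C7 is a methylene end. What else changes in the drawing? C11-C7 drops to a single bond. N1-N9 rises to a double bond, and C2-N3 rises to a double bond as well.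

The drawing leaves several things open, and you should take them one at a time. In how many stages do the bonds change? Along the path the bonds change in one stage.

What does the transition state look like? The optimised structure has lengths of 2.17 Å for C4-C11 and 2.06 Å for C6-C7 at the transition state. For comparison, the new bonds end up with C4-C11 at 1.56 Å at the product end of the path and C6-C7 at 1.55 Å.

To follow the bonds in numbers, you need one convention: bond orders are Wiberg bond orders in the IAO basis and charges are IAO charges, at B3LYP-D3(BJ)/def2-SVP. How far has each new bond come? C4-C11 has covered 39% of the way to its product bond order at the transition state, and C6-C7 has covered 46% of the way to its product bond order. And the bonds of the old framework? At this point you find an N1-N9 bond order of 1.65, a C2-N3 bond order of 1.62 and a C11-C7 bond order of 1.44. Where does the structure lie between the two ends? The two forming bonds have made 42% of their change in bond order on average, and the transition state is central.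

Which pairing of frontier orbitals brings the partners closer in energy? The gap from the HOMO of partner A to the LUMO of partner B at B3LYP-D3(BJ)/def2-SVP, 4.0 eV, is smaller than the gap from the HOMO of partner B to the LUMO of partner A at B3LYP-D3(BJ)/def2-SVP, 5.9 eV.

Now back to the cost. What follows is electronic energy at PBE0-D3(BJ)/def2-SVP on geometries from B3LYP-D3(BJ)/def2-SVP in the gas phase wherever nothing else is named, with each barrier counted from the complex of the two partners. For this step the calculation finds a 17.3 kcal/mol barrier in electronic energy above the complex of the two partners at PBE0-D3(BJ)/def2-SVP//B3LYP-D3(BJ)/def2-SVP in the gas phase. And where does the step end? It closes with a -19.2 kcal/mol reaction energy in electronic energy between the minima at the two ends of the path at PBE0-D3(BJ)/def2-SVP//B3LYP-D3(BJ)/def2-SVP in the gas phase.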